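On seeing `C(NCc1ccccc1Cl)c1nc2c(cc(cc2)Cl)c(-c2ccccc2)c1[C@@]([O-:10])(OCC(F)(F)F)[NH2+:8]CCC.[nH:6]1cccc[c:7]1=[O:9]>>c1ccc(cc1)-c1c2cc(Cl)ccc2nc(c1[C@]([NH:8]CCC)(OCC(F)(F)F)[OH:10])CNCc1ccccc1Cl.c1[n:6][c:7]([OH:9])ccc1` the forecaster thought of the pyridone as working at both of its ends. In kind, the step is a proton relay by way of 2-pyridone that turns a zwitterionic tetrahedral adduct into the neutral one. In the substrate one carbon carries four groups: the propyl-bearing nitrogen N8 with its formal positive charge, the oxygen O10 with its formal negative charge, a trifluoroethoxy group and a chlorinated fused ring system. In the pyridone, a six-membered ring, H6 sits on the ring nitrogen N6 and O9 is double-bonded to C7. Two bonds must break, N8-H8 and N6-H6, and two must form, O10-H6 and H8-O9.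

The forecaster reasoned that charges separated on one carbon would be very unstable, since nothing would screen them. It reasoned that neutralising them should release a great deal of energy. The forecaster argued that a strongly downhill step with preorganised partners should keep its barrier down. The forecaster judged that the trifluoroethoxy group would lower the basicity of O10 only somewhat. It reasoned that O10 would remain the strongest base present. The forecaster reasoned that O10 would pull H6 first, since the N6-H6 bond would be stretched by that base. It expected O10-H6 at the transition state to be clearly formed but longer than a finished hydroxyl bond. The forecaster expected H8 to move less, since O9 should turn strongly basic only once the pyridone had lost H6. It expected N8-H8 to be stretched only modestly.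

A neural network potential named OrbMol v2 gave both geometries and energies. Barriers count from the reactant-side minimum, as gas-phase electronic energy, unless noted; in that minimum the molecules form one complex.

The height of the barrier is the first thing to settle. The calculated step has a barrier that comes to 4.9 kcal/mol, and the blind guess of 3.0 kcal/mol for the barrier was 1.9 kcal/mol too low. Across the step as a whole, the calculation places a reaction energy of -1.1 kcal/mol between the minima at either end, where the products stay together as one complex. At this level, and between these minima, the step is less downhill than the forecaster expected. The path was traced from a single initial conformer.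

Next come the bonds themselves. GFN2-xTB supplied the Wiberg bond orders. In the reactant, the two nitrogens carry their protons, with an N8-H8 length of 1.04 Å in the path's first minimum and an N6-H6 distance of 1.05 Å at the path's start. At the transition state, the pyridone nitrogen N6 shows N6-H6 measuring 1.38 Å in the transition state and an N6-H6 bond order of 0.33. For O10, the same structure has an O10-H6 bond order of 0.53 and an O10-H6 distance of 1.13 Å in the transition state. The guess of 1.25 Å for O10-H6 lay 0.12 Å too long. In the product, O10 carries the former H6, with O10-H6 measuring 1.00 Å at the path's end.

Turning to the pyridone oxygen, the saddle point shows H8-O9 at 1.45 Å in the transition state and an H8-O9 bond order of 0.22. Its link to the ring carbon appears there as an O9-C7 bond order of 1.39. In the product, O9 carries the former H8, with an H8-O9 distance of 1.01 Å at the path's end.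

That leaves the nitrogen of the substrate. At the transition state, N8 shows an N8-H8 bond order of 0.66 at the saddle. The same structure has N8-H8 at 1.12 Å at the saddle point, and the forecast of 1.12 Å for N8-H8 turned out right to the printed digit. The potential approximates ωB97M-V with def2-TZVPD. The energy of the saddle point was lowered by three tenths of a kcal/mol, to match DFT on like steps.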